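The forecaster thought at once of the five-membered ring and of what could leave it. The step as drawn is `CC(C)(C=O)[c:1]1[n:6][s:5][c:7](=O)[o:4]1>>CC(C)(C=O)[C:1]#[N+:6][S-:5].O=[C:7]=[O:4]`. As drawn, from left to right, this step is a loss of carbon dioxide from a 1,3,4-oxathiazol-2-one to a nitrile sulfide.

The ring on the left holds five atoms in the sequence C1, N6, S5, C7, O4, and O4 is bonded back to C1. C7 carries a carbonyl oxygen outside the ring. C1 carries a quaternary carbon with two methyl groups and an aldehyde group. Two bonds break, C1-O4 and S5-C7, and no bond forms. On the right stand two molecules. In one of them C1 and N6 are joined by a triple bond, with a formal positive charge on N6 and a formal negative charge on the terminal S5. The other is carbon dioxide, built from C7, O4 and the carbonyl oxygen.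

The forecaster reasoned that the loss of a very stable small molecule would be offset by the high-energy dipole left behind. It expected no very early transition state from such a balance. The forecaster judged the ring fairly stable, and it reasoned that the barrier should be set by that ring. The forecaster assumed that the group on C1 would stay out of conjugation with the ring and would hardly touch the barrier. It inferred a figure for the barrier from these thoughts. The forecaster pictured C1-O4 as short in the reactant and stretched at the transition state as O4 began to join a linear carbon dioxide. The forecaster thought S5-C7 softer and weaker, and it expected that bond to stretch further in absolute terms. It pictured both bonds clearly stretched at the transition state and neither of them gone. It concluded from two extensions of like size that the transition state would be central.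

The first question for the calculation is the height of the climb. The level is ωB97M-V/def2-TZVP//B3LYP-D3(BJ)/def2-SVP in the gas phase and the energies are given in electronic energy, unless something else is named; a barrier is counted from the reactant at its lowest located minimum. For the ring to open, the calculation finds a barrier of 40.0 kcal/mol in electronic energy above the reactant at its lowest located minimum at ωB97M-V/def2-TZVP//B3LYP-D3(BJ)/def2-SVP in the gas phase. The blind forecast of 32.0 kcal/mol for the barrier in electronic energy above the reactant at its lowest located minimum at ωB97M-V/def2-TZVP//B3LYP-D3(BJ)/def2-SVP in the gas phase lies 8.0 kcal/mol under the calculated value.

Geometry comes next, one bond at a time. The starting ring has C1-O4 measuring 1.37 Å at the reactant end of the path. The optimised transition state has C1-O4 measuring 2.07 Å at the transition state. The forecast of 1.90 Å for C1-O4 is 0.17 Å shorter than the calculated value. The sulfur side of the ring offers S5-C7 measuring 1.79 Å at the reactant end of the path, and the saddle point offers S5-C7 measuring 2.18 Å at the transition state. The forecast of 2.35 Å for S5-C7 is 0.17 Å longer than the calculated value. The guess that S5-C7 would stretch further does not hold: C1-O4 has lengthened clearly more at the transition state.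

The motion across the saddle point is the next thing to look at. The transition state carries a single imaginary frequency of 391i cm-1. C1-O4 makes up 62% of the stretching of the two breaking bonds in the imaginary mode, and S5-C7 makes up 38% of the stretching of the two breaking bonds in the imaginary mode.

How far each bond has come is a matter of bond orders, and the charges on the ring atoms belong beside them. Bond orders are Wiberg bond orders in the IAO basis and charges are IAO charges, at B3LYP-D3(BJ)/def2-SVP. The charges come first. The path runs from O4 with a charge of -0.30 e at the reactant end of the path to O4 with a charge of -0.46 e at the transition state. On the sulfur atom it runs from S5 with a charge of 0.35 e at the reactant end of the path to S5 with a charge of 0.10 e at the transition state. The carbon that ends up in carbon dioxide runs from C7 with a charge of 0.36 e at the reactant end of the path to C7 with a charge of 0.51 e at the transition state.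

Among the two bonds that open, the saddle point has a bond order of 0.25 for C1-O4 and a bond order of 0.54 for S5-C7. The bond order of S5-C7 at the transition state, 0.54, is larger than that of C1-O4, 0.25. The same structure also has a bond order of 2.29 for C1-N6 at the transition state and a bond order of 1.53 for C7-O4. As for the course of the path, along the path the bonds change in one stage, and along the path C1-O4 changes before S5-C7. C1-O4 is further along than S5-C7 at the transition state. In numbers, C1-O4 has made 76% of its change in bond order at the transition state, and S5-C7 has made 49% of its change in bond order. On average the two breaking bonds stand at 62% of their change in bond order. The blind forecast that the transition state would be central does not hold: the transition state is late.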